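What could the forecaster see? Two reactants, `C[C:3](C)=[NH:5]` and `C=[C:8]=[N:9][CH2:1]N`, one product, `C=[C:8](/[N:9]=[CH:1]\N)[C:3](C)(C)[NH2:5]`, and the bonds that change. No length, no energy, no bond order from any calculation. I take the same view before I look at numbers.

I read the drawings. C3-C8 forms. N5-H1 forms. C1-H1 breaks. C3-N5 drops to a single bond. C1-N9 rises to a double bond. C8-N9 drops to a single bond. The reacting atoms at the transition state form a ring of six atoms: C1, H1, N5, C3, C8, N9.

Now the forecast. The forecaster reasoned that the amino group on C1 weakens the bond to H1 and should ease the hydrogen transfer. It reasoned that C8 and C3 are both electrophilic carbons, so joining them should be an awkward match. The forecaster thought that the two methyl groups on C3 would make the imine a poor partner. It also expected a cost for bending the ketenimine at C8 and N9 into the ring. The forecaster judged that the amino help would push the barrier one way and the mismatch would push it the other way. For the geometry the forecaster pictured the new carbon-carbon bond as moderately formed. The hydrogen was expected to sit roughly between its two partners, still a little closer to C1. With both changes partly advanced, the forecaster concluded that the transition state would be central.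

The RGD1 data set reports no path followed from this saddle point at a DFT level; it assigned the saddle point to this reaction with a trained classifier. The saddle point and the energies are the set's: electronic energies at B3LYP-D3/TZVP in the gas phase, each side as the set optimised it, each molecule on its own. Ours, at B3LYP-D3(BJ)/def2-SVP on the set's geometries, are the bond orders (Wiberg, IAO basis) and the IAO charges.

I begin with the carbon-carbon contact. The optimised saddle point has C3-C8 at 2.59 Å at the transition state. On this distance, the forecast of 2.00 Å for C3-C8 is 0.59 Å shorter than the calculated value. The bond order goes with it: I find a C3-C8 bond order of 0.18.

Next the hydrogen. It sits with N5-H1 at 1.19 Å and C1-H1 at 1.50 Å. The forecast that it would still be a little closer to C1 does not hold: it is closer to N5. For the bond to nitrogen: the forecast of 1.40 Å for N5-H1 is 0.21 Å longer than the calculated value.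

How far has each bond come? C3-C8 has made 19% of its change in bond order. N5-H1 has made 63% of its change in bond order, and C1-H1 has made 67% of its change in bond order. I note that N5-H1 is further along than C3-C8 at the transition state. On average the three forming and breaking bonds stand at 50% of their change in bond order at the transition state. The blind forecast that the transition state would be central holds: the transition state is central.

Now the energies. The product side gives a -31.8 kcal/mol reaction energy. The way back has a 62.2 kcal/mol reverse barrier above the product. In the forward direction the calculation finds a barrier above the separate reactants that comes to 30.5 kcal/mol. As to its height, the blind forecast of 33.0 kcal/mol for the barrier lies 2.5 kcal/mol over the calculated value.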